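`CC(C)[C:7](/[CH:9]=[N:1]/C)=[N+:6]=[N-:2]`

An isopropyl group sits on C7, the carbon of the diazo group, and a methyl group sits on N1, the nitrogen of the imine, in the step `CC(C)[C:7](/[CH:9]=[N:1]/C)=[N+:6]=[N-:2]>>CC(C)[c:7]1[cH:9][n:1](C)[n:2][n:6]1`. C9, between them, is the imine carbon and carries one hydrogen. So this is one molecule holding a diazo group and an imine, joined through the single bond C7-C9, and there is no second partner to bring in.

Walk along the backbone with a pencil: N2 is bound to N6, N6 to C7, C7 to C9, and C9 to N1. That makes a chain of five atoms, with N2 and N1 at its two ends. The diazo group is drawn with a formal plus charge on N6 and a formal minus charge on N2, and the imine has a double bond from C9 to N1. The isopropyl group and the methyl group are spectators: neither one has a bond that changes.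

The right-hand side of the arrow is `CC(C)[c:7]1[cH:9][n:1](C)[n:2][n:6]1`, a triazole: a five-membered ring of three nitrogens and two carbons, with no formal charges left. The two ends of the chain have met, so N1-N2 is the new bond that closes the ring. N1 now has three neighbours: C9, N2 and its methyl group. C7 keeps the isopropyl group and C9 keeps its hydrogen. No atom leaves, and anyone used to diazo compounds giving off nitrogen gas can see on the drawing that this step has the same atoms on both sides.

What does this ring closure cost?

No structure was relaxed in a solvent: each number there rests on single points at the gas-phase geometries and is set against the gas phase; energies are electronic, at B3LYP-D3(BJ)/def2-SVP, the barrier counted from the minimum at the reactant end of the path; 0.5 kcal/mol or less counts as about the same. The calculation gives the ring closure a barrier of 7.8 kcal/mol in the gas phase. In acetonitrile the conductor-like model raises the barrier by 0.3 kcal/mol and SMD lowers it by 0.2 kcal/mol: both count as about the same as in the gas phase. In toluene the conductor-like model raises the barrier by 0.2 kcal/mol and SMD lowers it by 0.4 kcal/mol: both count as about the same as in the gas phase. Acetonitrile and toluene leave the barrier about where the other does, 0.1 kcal/mol apart, both in the conductor-like model. Both diazo nitrogens stay in the ring on the right-hand side, as N2 and N6. Charges are IAO charges. The labelled atoms are the imine nitrogen N1, the imine carbon C9, the diazo carbon C7 and the two diazo nitrogens N6 and N2: N1-N2 forms, N1-C9 and C7-N6 drop to single bonds, C9-C7 gains double-bond character, and N6-N2 changes its bond order. Signs aside, the labelled atoms bear 0.24 e less charge at the transition state than at the reactant end of the path. In every 100 steps computed alike whose labelled atoms bear over 0.10 e less charge, signs aside, at the transition state, acetonitrile in the conductor-like model lowers the barrier in 31, raises it in 34 and leaves it about the same in 35: this step belongs to the 35 with about the same barrier; in SMD acetonitrile leaves this step's barrier about the same.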